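In `COC(=O)O[C@@H]1C[C@@H:9]2[CH:5]=[CH:1][C@H:4]1[N:2]=[N:7]2>>COC(=O)O[C@@H]1C[CH:9]=[CH:5][CH:1]=[CH:4]1.[N:7]#[N:2]` the bonds that have to break are C9-N7 and N2-C4, and no bond forms between atoms that were apart in the reactant. The reactant holds a ring of six carbon atoms, and two nitrogen atoms joined by a double bond link two opposite carbons of that ring. N2 stands on C4 and N7 on C9. Between these two carbons runs, on one side, the double bond of C1 and C5, with C1 attached to C4 and C5 attached to C9. On the other side, C4 is bonded to a ring carbon bearing a hydrogen and the methyl carbonate group, attached through oxygen, and a methylene group links that carbon to C9. C4 and C9 each bear one hydrogen and no substituent of their own. The two nitrogen atoms leave as dinitrogen, in which N7-N2 rises to a triple bond. In the carbon ring that remains, C9-C5 rises to a double bond, C4-C1 rises to a double bond and C1-C5 drops to a single bond. For this reaction's class there is a card (the numbers of one class's reactions, counted together), made from 30 reactions that we computed ourselves; as drawn, each is a retro-Diels-Alder loss of dinitrogen from the bridged adduct of an azine and an alkene or allene; these reactions all start from the adduct of 3-methyl-1,2,4,5-tetrazine, pyridazine or a 1,2,4-triazine, and a monosubstituted alkene, an (E)-1,2-disubstituted alkene, a 1,1-disubstituted alkene or a cyclopropene; they have 13 to 15 non-hydrogen atoms in all. The level is ωB97M-V/def2-TZVP//B3LYP-D3(BJ)/def2-SVP in the gas phase, the energies are electronic, and a barrier counts from the minimum at the reactant end of the path. The card's barriers: median 10.2 kcal/mol; eight in ten from 9.3 kcal/mol to 12.6 kcal/mol. For a member left out, the estimate by the others' median lies 1.1 kcal/mol from its calculated barrier on the mean; it comes within two kcal/mol for 83% of the members. For this reaction the estimate, the median of the other members, is 10.2 kcal/mol. For this reaction the calculation gives a barrier of 9.4 kcal/mol. Among the card's barriers this one lies at the lower edge of the span that holds eight of ten, within 0.1 kcal/mol of that end. By 0.8 kcal/mol the estimate is too high: a miss smaller than the card's mean error, 1.1 kcal/mol. The two breaking bonds go by length on the card: the shorter of each reaction with the shorter ones, the longer with the longer; at the saddle point, eight of ten of the card's reactions show the shorter breaking bond (C9-N7 here) at 1.77 Å to 1.81 Å; estimate 1.80 Å, calculation 1.81 Å; eight of ten of the card's reactions show the longer breaking bond (N2-C4 here) at 1.83 Å to 1.88 Å; estimate 1.84 Å, calculation 1.82 Å.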